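`CO[C:5]1=[CH:6][CH2:3][N:7]=[N:2][CH2:1]1`

Two bonds have to break: C3-N7 and C1-N2. Both tie the azo unit N2-N7 into the six-membered ring of `CO[C:5]1=[CH:6][CH2:3][N:7]=[N:2][CH2:1]1`. In that ring C5 bears the methoxy group and is doubly bonded to C6; C6 is joined to the methylene carbon C3, and C5 to the other methylene carbon C1. Once both ring bonds to nitrogen are lost, the four carbons C3, C6, C5 and C1 remain as an open chain. C3-C6 rises to a double bond, C5-C1 rises to a double bond, and C6-C5 drops to a single bond. N2-N7, drawn double in the ring, becomes the triple bond of the departing molecule `N#N`. The carbon fragment is `[CH2:3]=[CH:6][C:5](=[CH2:1])OC`, which keeps the methoxy group on C5. The whole change is written `CO[C:5]1=[CH:6][CH2:3][N:7]=[N:2][CH2:1]1>>CO[C:5]([CH:6]=[CH2:3])=[CH2:1].[N:7]#[N:2]`.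

The saddle point of this step and the minima on both sides of it were optimised at a single level, and every other level enters as a single point on those structures. For the energies, the level is B3LYP-D3(BJ)/def2-SVP in the gas phase and the energies are given in electronic energy, unless something else is named; a barrier is counted from the reactant at its lowest located minimum. Three questions are open. How high is the barrier at the level that gave the structures? What does each of the other levels make of the same saddle point? How far does each lie from the geometry's own level?

For the height of the saddle point, keeping the structures of the saddle point and of the minima on both sides as B3LYP-D3(BJ)/def2-SVP gave them, the barrier in electronic energy above the reactant at its lowest located minimum in the gas phase is 13.4 kcal/mol at B3LYP-D3(BJ)/def2-SVP, 15.7 kcal/mol at M06-2X/6-311+G(d,p), 16.1 kcal/mol at M06-2X/6-31G(d) and 17.2 kcal/mol at ωB97X-D/def2-TZVP.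

The reaction energies are taken level by level. The geometry's own level yields a reaction energy of -32.3 kcal/mol in electronic energy between the separate, relaxed molecules of the two sides at B3LYP-D3(BJ)/def2-SVP in the gas phase. The single points begin with a reaction energy of -37.0 kcal/mol in electronic energy between the separate, relaxed molecules of the two sides at M06-2X/6-311+G(d,p)//B3LYP-D3(BJ)/def2-SVP in the gas phase. With the other basis set the result is a reaction energy of -31.9 kcal/mol in electronic energy between the separate, relaxed molecules of the two sides at M06-2X/6-31G(d)//B3LYP-D3(BJ)/def2-SVP in the gas phase. The remaining level has a reaction energy of -35.5 kcal/mol in electronic energy between the separate, relaxed molecules of the two sides at ωB97X-D/def2-TZVP//B3LYP-D3(BJ)/def2-SVP in the gas phase.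

The shifts of the barrier against the geometry's own level come in the same order of levels. Going from B3LYP-D3(BJ)/def2-SVP to M06-2X/6-311+G(d,p)//B3LYP-D3(BJ)/def2-SVP, in electronic energy in the gas phase, raises the barrier, counted from the reactant at its lowest located minimum, by 2.3 kcal/mol. Going from B3LYP-D3(BJ)/def2-SVP to M06-2X/6-31G(d)//B3LYP-D3(BJ)/def2-SVP, in electronic energy in the gas phase, raises the barrier, counted from the reactant at its lowest located minimum, by 2.7 kcal/mol. Going from B3LYP-D3(BJ)/def2-SVP to ωB97X-D/def2-TZVP//B3LYP-D3(BJ)/def2-SVP, in electronic energy in the gas phase, raises the barrier, counted from the reactant at its lowest located minimum, by 3.8 kcal/mol.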